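Which bonds change in the step `COC(=O)[C:10]1=[C:8](c2ccc(Br)cc2)[N:6](C)[C:4](=[O:2])[C:7]1=[O:9]>>COC(=O)[C:10](/[C:8](c1ccc(Br)cc1)=[N:6]/C)=[C:7]=[O:9].[C-:4]#[O+:2]`, and how high is its barrier?

The reactant `COC(=O)[C:10]1=[C:8](c2ccc(Br)cc2)[N:6](C)[C:4](=[O:2])[C:7]1=[O:9]` has a five-membered ring of N6, C4, C7, C10 and C8. N6 bears a methyl group and is bonded to C4 and C8 in the ring. C4 is a carbonyl carbon, doubly bonded to O2, and with N6 it makes up a cyclic amide. C7 is a second carbonyl carbon, doubly bonded to O9, and the ring bond C4-C7 joins the two carbonyl groups directly. C10 bears the methyl ester group. C8 bears the bromophenyl group, a phenyl ring with bromine para to the point of attachment. C10 and C8 are joined by the one carbon-carbon double bond of the five-membered ring.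

As drawn, from left to right, this step is a loss of carbon monoxide from a pyrrole-2,3-dione to an imidoylketene.

N6-C4 and C4-C7 are the two ring bonds at C4, and both break in this step. The ring opens, and C4 departs with O2 as `[C-:4]#[O+:2]`. C4-O2 rises to the triple bond drawn in that molecule. N6-C8 rises to a double bond, C10-C8 drops to a single bond, and C7-C10 rises to a double bond. C7-O9 is drawn double on both sides. New in the open-chain product `C/[N:6]=[C:8](/[C:10](=[C:7]=[O:9])C(=O)OC)c1ccc(Br)cc1` are the ketene unit along C10, C7 and O9 and the imine along C8 and N6: C7 now bears O9 and C10 alone, C10 bears the ester group and C8, C8 bears the bromophenyl group, and N6 bears the methyl group.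

Gas phase, electronic energies, barriers from the reactant at its lowest located minimum; the geometries come from B3LYP-D3(BJ)/def2-SVP.

This step's barrier reads 42.6 kcal/mol at M06-2X/def2-TZVP and 42.5 kcal/mol at ωB97M-V/def2-TZVP, a move by -0.1 kcal/mol.

The class's own record, 84 steps computed alike: a median move of +0.1 kcal/mol, eight of ten from -0.3 kcal/mol to +0.5 kcal/mol: this step lies inside that span.

The class's median move, +0.1 kcal/mol, is small: what counts on a next step of this class computed alike is the allowance: the barrier at M06-2X/def2-TZVP with the median added came within 0.4 kcal/mol of the barrier at ωB97M-V/def2-TZVP in eight of ten or more of these steps.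

This step's own sum, 42.7 kcal/mol, misses its barrier at ωB97M-V/def2-TZVP by 0.2 kcal/mol: within the allowance.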